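What do the drawn structures alone tell? In `O[C:4](O)=[O:1]` the carbon C4 carries two hydroxyl groups and a double bond to O1. In `C=[C:5]=[CH:3][OH:9]` the central allene carbon C5 sits between a terminal methylene end and C3, and C3 bears the hydroxyl group made of O9 and H9. The product `C=[C:5]([C:4](O)(O)[OH:1])[CH:3]=[O:9]` has C5 joined to C4, an aldehyde at C3, and three hydroxyl groups on C4.

Which bonds have to change to get there? C4-C5 forms and O1-H9 forms, while O9-H9 breaks. C5-C3 drops to a single bond, C3-O9 rises to a double bond, and C4-O1 drops to a single bond. At the saddle point the six reacting atoms, C4, O1, H9, O9, C3 and C5, form a ring of six atoms. The saddle point and the minima on both sides of it were optimised at B3LYP-D3(BJ)/def2-SVP in the gas phase; every other level named below is a single point on those geometries.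

How high is the climb, and from where is it counted? The convention has to be fixed before any figure means something: barriers are counted from the separated molecules; unless something else is named they are given in electronic energy, in the gas phase, at B3LYP-D3(BJ)/def2-SVP. For the geometry's own level the calculation gives a barrier of 17.6 kcal/mol in electronic energy above the separated molecules at B3LYP-D3(BJ)/def2-SVP in the gas phase.

What does each of the other levels make of the same step? The calculation gives a barrier of 22.9 kcal/mol in electronic energy above the separated molecules at B3LYP/def2-SVP//B3LYP-D3(BJ)/def2-SVP in the gas phase. Next comes a barrier of 25.1 kcal/mol in electronic energy above the separated molecules at M06-2X/def2-TZVP//B3LYP-D3(BJ)/def2-SVP in the gas phase. Then the calculation gives a barrier of 25.0 kcal/mol in electronic energy above the separated molecules at ωB97M-V/def2-TZVP//B3LYP-D3(BJ)/def2-SVP in the gas phase.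

How far does the number move against the geometry's own level, and which way? Taking the levels in the same order, in electronic energy in the gas phase, the change from B3LYP-D3(BJ)/def2-SVP to B3LYP/def2-SVP//B3LYP-D3(BJ)/def2-SVP raises the barrier, counted from the separated molecules, by 5.4 kcal/mol. For the next level, in electronic energy in the gas phase, the change from B3LYP-D3(BJ)/def2-SVP to M06-2X/def2-TZVP//B3LYP-D3(BJ)/def2-SVP raises the barrier, counted from the separated molecules, by 7.5 kcal/mol. Finally, in electronic energy in the gas phase, the change from B3LYP-D3(BJ)/def2-SVP to ωB97M-V/def2-TZVP//B3LYP-D3(BJ)/def2-SVP raises the barrier, counted from the separated molecules, by 7.4 kcal/mol.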